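Let us begin with what the drawing gives us. The nitrile oxide `Fc1cccc([C:1]#[N+:4][O-:3])c1` has its fluorophenyl ring on C1, with N4 next along the chain and O3 at the other end. The fluorine stands meta to C1 on that ring. The alkyne `CO[C:2]#[CH:6]` has a methoxy group on C2 and a lone hydrogen on C6. Whichever way the two meet, the product holds a ring of five atoms, drawn with C1, N4, O3, C2 and C6 in it.

So there is a fork, and each branch is named for the atom that the substituted carbon bonds to. We write one branch, substituted carbon at oxygen, as `Fc1cccc([C:1]#[N+:4][O-:3])c1.CO[C:2]#[CH:6]>>CO[c:2]1[o:3][n:4][c:1](-c2cccc(F)c2)[cH:6]1`. Here C1-C6 forms and O3-C2 forms, and the methoxy group ends up beside the ring oxygen in `COc1cc(-c2cccc(F)c2)no1`. The other branch, substituted carbon at carbon, is `Fc1cccc([C:1]#[N+:4][O-:3])c1.CO[C:2]#[CH:6]>>CO[c:2]1[c:1](-c2cccc(F)c2)[n:4][o:3][cH:6]1`. Here C1-C2 forms and O3-C6 forms, and the methoxy group ends up on the carbon next to the one carrying the fluorophenyl ring in `COc1conc1-c1cccc(F)c1`.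

Before any number, let us hear what a forecaster made of these structures alone. The forecaster reasoned that C1 would be the electrophilic end of the dipole. It reasoned that the methoxy oxygen would push electron density onto C6 and would leave C2 comparatively electron-poor. The forecaster expected that C6 would reach for C1 and that O3 would close onto C2. The forecaster argued that the opposite pairing would be an electronic mismatch and that the methoxy group beside the fluoroaryl ring would add a penalty. The forecaster expected that the path with the substituted carbon at oxygen would have the lower barrier and that the two effects would open a definite gap.

The setting, unless another is named: electronic energy, ωB97M-V/def2-TZVP//B3LYP-D3(BJ)/def2-SVP, the gas phase, with a barrier measured from the separated molecules. On the ordering of the barriers, the blind forecast that the substituted carbon at oxygen path would have the lower barrier holds: the barrier in electronic energy above the separated molecules at ωB97M-V/def2-TZVP//B3LYP-D3(BJ)/def2-SVP in the gas phase on the substituted carbon at oxygen path, 13.3 kcal/mol, is lower than that on the substituted carbon at carbon path, 15.8 kcal/mol. The blind forecast of 4.0 kcal/mol for the gap by which the substituted carbon at oxygen path would lie below the other, both barriers taken in electronic energy above the separated molecules at ωB97M-V/def2-TZVP//B3LYP-D3(BJ)/def2-SVP in the gas phase, came out 1.5 kcal/mol too large, which counts as a hit.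

Now we walk each path up to its transition state, and in both the reacting atoms form a ring of five atoms. The charges are IAO charges and the bond orders are of Wiberg's kind, in the IAO basis, at B3LYP-D3(BJ)/def2-SVP. The transition state is early in both paths. With the new bonds of the substituted carbon at oxygen path in view, C1-C6 has made 22% of its change in bond order at the transition state of the substituted carbon at oxygen path, and O3-C2 has made 11% of its change in bond order. Turning to the substituted carbon at carbon path, C1-C2 has made 22% of its change in bond order at the transition state of the substituted carbon at carbon path, and O3-C6 has made 18% of its change in bond order.

We put the two paths side by side. The substituted carbon at oxygen path is favoured over the substituted carbon at carbon path, of the paths computed. In the calculation, the barrier in electronic energy above the separated molecules at ωB97M-V/def2-TZVP//B3LYP-D3(BJ)/def2-SVP in the gas phase of the substituted carbon at oxygen path lies 2.5 kcal/mol below that of the substituted carbon at carbon path. The calculation carries a second pair of barriers too, where the barrier in electronic energy above the separated molecules at B3LYP-D3(BJ)/def2-SVP in the gas phase on the substituted carbon at oxygen path, 7.9 kcal/mol, is lower than that on the substituted carbon at carbon path, 11.1 kcal/mol. For the two products, the reaction energy in electronic energy between the separate, relaxed molecules of the two sides at ωB97M-V/def2-TZVP//B3LYP-D3(BJ)/def2-SVP in the gas phase on the substituted carbon at carbon path, -87.9 kcal/mol, is higher than that on the substituted carbon at oxygen path, -95.4 kcal/mol.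

What can we read at the two transition states? We start at C1, where the charge on C1 at the transition state of the substituted carbon at carbon path, 0.03 e, and that at the transition state of the substituted carbon at oxygen path, 0.04 e, are about the same. We move along the chain to O3, where the charge on O3 at the transition state of the substituted carbon at oxygen path, -0.37 e, is more negative than that at the transition state of the substituted carbon at carbon path, -0.28 e. Does the charge on O3 go along with the barrier in this pair?

In this pair the lower barrier in electronic energy above the separated molecules at ωB97M-V/def2-TZVP//B3LYP-D3(BJ)/def2-SVP in the gas phase goes with the more negative charge on O3 at the transition state.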